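Student: What can I read off this step from its structures alone, and what does the calculation add to that?

Tutor: Take the drawing and ask what sits on and next to the reacting atoms: `CO[C:10]1=[C:11](C)[C@H:8]2[CH:3]=[C:1](C(F)(F)F)[C@@H:7]1[C:4](=O)[O:2]2>>O=[C:4]=[O:2].CO[c:10]1[cH:7][c:1](C(F)(F)F)[cH:3][cH:8][c:11]1C`. The step drawn here, read from left to right, is a retro-Diels-Alder loss of carbon dioxide from the bicyclic adduct of a 2-pyrone and an alkyne. The reactant, `CO[C:10]1=[C:11](C)[C@H:8]2[CH:3]=[C:1](C(F)(F)F)[C@@H:7]1[C:4](=O)[O:2]2`, has a six-membered carbon ring, and a bridge of two atoms spans it from C7 to C8: the carbonyl carbon C4 and the ring oxygen O2. C7 and C8 each carry one hydrogen and no other substituent. The methoxy group stands on C10 and the trifluoromethyl group on C1, both ring atoms bonded directly to C7. The methyl group stands on C11, bonded directly to C8. Neither side carries a formal charge.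

Two bonds break, C7-C4 and C8-O2, and both belong to the bridge. The drawing has no new bond between atoms that were separate. O2-C4 rises to a double bond, and the bridge comes off as one product molecule, carbon dioxide, `O=[C:4]=[O:2]`, in which C4 holds O2 and the former carbonyl oxygen by double bonds. C7-C1, C7-C10, C3-C8 and C8-C11 are drawn single in the reactant and gain double-bond character. C1-C3 and C10-C11 are drawn double in the reactant and lose that character. The other product, `COc1cc(C(F)(F)F)ccc1C`, is a benzene ring made of the same six carbons.

Throughout this class one molecule becomes two; everything here is at B3LYP-D3(BJ)/def2-SVP in the gas phase, the geometries and harmonic frequencies too; both reaction energies are taken between the separate, relaxed molecules of the two sides, the reactant side's energy being taken off the product side's. This step's reaction energy: -48.9 kcal/mol in electronic energy, -51.1 kcal/mol with zero-point energy; the correction is -2.2 kcal/mol. Every vibration keeps some energy even at absolute zero, its zero-point energy; two molecules made from one have fewer vibrations together than the one had. Across all classes, over 8,144 computed steps in which one molecule becomes two (none larger than 24 non-hydrogen atoms), the correction has a median of -3.8 kcal/mol, and four in five lie between -5.0 kcal/mol and -2.4 kcal/mol; without a class to go by, the estimate is the electronic reaction energy less 3.8 kcal/mol, give or take 1.4 kcal/mol. In this one class 367 steps are counted: median correction -2.1 kcal/mol, four fifths of them between -2.4 kcal/mol and -1.6 kcal/mol; this step's own correction lies inside that range. On a further step of the class the estimate of the reaction energy with zero-point energy is its electronic reaction energy less 2.1 kcal/mol, give or take 0.5 kcal/mol (how far that range reaches from its median); neither margin says how accurate a reaction energy is at this level: each measures the spread of the correction. The coarser rule, worked on this step, gives -52.7 kcal/mol where the calculation has -51.1 kcal/mol: 1.6 kcal/mol apart, outside the coarser rule's margin of 1.4 kcal/mol. The class's rule, worked likewise: -48.9 kcal/mol less 2.1 kcal/mol gives -51.0 kcal/mol, 0.1 kcal/mol from the computed -51.1 kcal/mol, inside the class's margin of 0.5 kcal/mol; of the two the class's rule lands nearer.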